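The forecaster judged the nitrogen bridge to be the thing to look at. We write the step on the board and read it from the left: `C[C@@]1(C=O)C[C@H:2]2[CH:9]=[CH:8][C@@H:3]1[N:5]=[N:7]2>>C[C@@]1(C=O)C[CH:2]=[CH:9][CH:8]=[CH:3]1.[N:7]#[N:5]`. The step drawn here, read from left to right, is a retro-Diels-Alder loss of dinitrogen from the bridged adduct of an azine and an alkene or allene.

Let us walk around the drawing, slowly. The molecule on the left holds a six-membered carbon ring. Two of its atoms, C2 and C3, are bridgeheads, and the nitrogens N5 and N7, joined by a double bond, span the ring between them. C9 and C8 are joined by a double bond on one side of the ring. On the other side, C3 is bonded to a quaternary carbon that bears a methyl group and an aldehyde group, and a methylene connects that carbon to C2. Two bonds break, C2-N7 and N5-C3, and the two nitrogens leave as dinitrogen. On the right of the arrow we read a ring with two double bonds: C2-C9 rises to a double bond, C3-C8 rises to a double bond, and C8-C9 drops to a single bond, while in the departing dinitrogen N5-N7 rises to a triple bond.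

The forecaster reasoned that dinitrogen would be an exceptionally stable molecule to lose. The forecaster expected the new conjugated diene to add to that driving force. The forecaster reasoned that so strongly exothermic a loss should have a transition state that resembles the reactant. It concluded that the transition state would be early. The two carbon-nitrogen bonds should be stretched beyond a normal single bond by a limited amount. The forecaster pictured N5-C3 stretched a little farther than C2-N7, on account of the quaternary carbon next to C3. The forecaster argued that so stable a leaving molecule should make the loss easy. The forecaster guessed one figure for the barrier from that argument, and a length for each of the two bonds.

With all that on the board, we turn to the calculation, and we begin with the height of the step. What follows is electronic energy at ωB97M-V/def2-TZVP on geometries from B3LYP-D3(BJ)/def2-SVP in the gas phase, with each barrier counted from the reactant at its lowest located minimum, wherever nothing else is named. For this step the calculation gives a barrier of 9.8 kcal/mol above the reactant at its lowest located minimum, in electronic energy at ωB97M-V/def2-TZVP//B3LYP-D3(BJ)/def2-SVP in the gas phase. The blind forecast of 25.0 kcal/mol for the barrier in electronic energy above the reactant at its lowest located minimum at ωB97M-V/def2-TZVP//B3LYP-D3(BJ)/def2-SVP in the gas phase lies 15.2 kcal/mol over the calculated value. The two ends of the step lie apart by a reaction energy of -38.4 kcal/mol between the separate, relaxed molecules of the two sides, in electronic energy at ωB97M-V/def2-TZVP//B3LYP-D3(BJ)/def2-SVP in the gas phase.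

Now we go to the top of the climb and look at its geometry. The structure there has a single imaginary frequency of 502i cm-1, and the path runs in one stage. What moves in that mode? C2-N7 makes up 51% of the stretching of the two breaking bonds in the imaginary mode, and N5-C3 makes up 49% of the stretching of the two breaking bonds in the imaginary mode.

We take the two breaking bonds one at a time. On the methylene side we begin with a C2-N7 distance of 1.52 Å at the reactant end of the path. The saddle point shows a C2-N7 distance of 1.80 Å at the transition state. The forecast of 2.12 Å for C2-N7 is 0.32 Å longer than the calculated value. On the side of the quaternary carbon we begin with an N5-C3 distance of 1.52 Å at the reactant end of the path. The saddle point shows an N5-C3 distance of 1.83 Å at the transition state. The forecast of 2.18 Å for N5-C3 is 0.35 Å longer than the calculated value. Set side by side, C2-N7 at the transition state, 1.80 Å, and N5-C3, 1.83 Å, are about the same.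

Lengths give us only part of the story, so we bring in two further measures. For what comes next, by bond order is meant the Wiberg bond order in the IAO basis, by charge the IAO charge, at B3LYP-D3(BJ)/def2-SVP. We look at the four atoms of the breaking bonds. The nitrogens begin with a charge of -0.09 e on N7 at the reactant end of the path and a charge of -0.11 e on N5. The saddle point shows a charge of -0.07 e on N7 at the transition state and a charge of -0.08 e on N5. The bridgehead carbons begin with a charge of -0.05 e on C2 at the reactant end of the path and a charge of -0.06 e on C3. The saddle point shows a charge of -0.06 e on C2 at the transition state and a charge of -0.08 e on C3.

Next we go around the ring, to the bonds that the drawing says must change. The saddle point shows a bond order of 1.24 for C2-C9, a bond order of 1.25 for C3-C8 and a bond order of 1.59 for C8-C9. The departing nitrogens have a bond order of 2.32 for N7-N5.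

That leaves the two bonds that break, and the question of where on the path this structure stands. The bond order of C2-N7 at the transition state, 0.60, and that of N5-C3, 0.59, are about the same. C2-N7 stands at 35% of its change in bond order at the transition state, and N5-C3 stands at 36% of its change in bond order. Along the path N5-C3 and C2-N7 change together, and N5-C3 and C2-N7 are about equally far along at the transition state. On average the two breaking bonds stand at 36% of their change in bond order at the transition state. The blind forecast that the transition state would be early holds: this is an early transition state.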